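`N#C[c:1]1[cH:9][cH:6]o[cH:8]1.CNC(=O)[CH:2]=[CH2:5]`

Student: If a paper quotes a barrier for this cycloaddition, how does that number depend on the level it was obtained at?

Tutor: Begin with the bonds. Two new bonds are needed, C6-C2 forms and C8-C5 forms, and they join the furan `N#C[c:1]1[cH:9][cH:6]o[cH:8]1` to the acrylamide `CNC(=O)[CH:2]=[CH2:5]`. Inside the furan, C6-C9 drops to a single bond and C1-C8 drops to a single bond, while C9-C1 rises to a double bond. In the alkene, C2-C5 drops to a single bond. What comes out is the oxygen-bridged bicycle `CNC(=O)[C@@H:2]1[C@@H:6]2O[C@@H:8]([C:1](C#N)=[CH:9]2)[CH2:5]1`, with the cyano group still on C1 and the amide group on C2. At the saddle point the reacting atoms form a ring of six atoms, and the approach is exo, with the acrylamide s-cis.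

Now the questions. How high is the saddle point above the two separate molecules? How is that number changed when another level is applied to the same structures? Before any energy, the convention: the level is B3LYP-D3(BJ)/def2-SVP in the gas phase and the energies are given in electronic energy, unless something else is named; a barrier is counted from the separated molecules. The saddle point and the minima on both sides were optimised there, and each of the other levels is a single point on those structures.

For the climb, the optimised structures yield a 15.6 kcal/mol barrier in electronic energy above the separated molecules at B3LYP-D3(BJ)/def2-SVP in the gas phase. The product side comes out as a -13.5 kcal/mol reaction energy in electronic energy between the separate, relaxed molecules of the two sides at B3LYP-D3(BJ)/def2-SVP in the gas phase.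

Take the other basis set next. It gives a 14.7 kcal/mol barrier in electronic energy above the separated molecules at B3LYP-D3(BJ)/6-31G(d)//B3LYP-D3(BJ)/def2-SVP in the gas phase. As for the shift, in electronic energy in the gas phase, the change from B3LYP-D3(BJ)/def2-SVP to B3LYP-D3(BJ)/6-31G(d)//B3LYP-D3(BJ)/def2-SVP moves the barrier, counted from the separated molecules, by 0.9 kcal/mol, which counts as about the same.

Then a different name altogether. Here the result is a 17.7 kcal/mol barrier in electronic energy above the separated molecules at M06-2X/6-311+G(d,p)//B3LYP-D3(BJ)/def2-SVP in the gas phase, and in electronic energy in the gas phase, the change from B3LYP-D3(BJ)/def2-SVP to M06-2X/6-311+G(d,p)//B3LYP-D3(BJ)/def2-SVP raises the barrier, counted from the separated molecules, by 2.2 kcal/mol.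

Two levels follow that share part of their name. One has a 19.8 kcal/mol barrier in electronic energy above the separated molecules at ωB97X-D/6-311+G(d,p)//B3LYP-D3(BJ)/def2-SVP in the gas phase; in electronic energy in the gas phase, the change from B3LYP-D3(BJ)/def2-SVP to ωB97X-D/6-311+G(d,p)//B3LYP-D3(BJ)/def2-SVP raises the barrier, counted from the separated molecules, by 4.2 kcal/mol. Its companion has a 21.4 kcal/mol barrier in electronic energy above the separated molecules at ωB97X-D/def2-TZVP//B3LYP-D3(BJ)/def2-SVP in the gas phase; in electronic energy in the gas phase, the change from B3LYP-D3(BJ)/def2-SVP to ωB97X-D/def2-TZVP//B3LYP-D3(BJ)/def2-SVP raises the barrier, counted from the separated molecules, by 5.9 kcal/mol.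

One level remains, and it finds a 19.9 kcal/mol barrier in electronic energy above the separated molecules at ωB97M-V/def2-TZVP//B3LYP-D3(BJ)/def2-SVP in the gas phase. In electronic energy in the gas phase, the change from B3LYP-D3(BJ)/def2-SVP to ωB97M-V/def2-TZVP//B3LYP-D3(BJ)/def2-SVP raises the barrier, counted from the separated molecules, by 4.4 kcal/mol.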